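Student: How high is the barrier for closing this aldehyde to a cyclobutanol in one step, and what does the transition state look like?

Let us begin with what a forecaster could see, and what not. It had the two drawn structures and the list of bonds that change. The reactant is `CCCC(N)(O)C=O`. The product is `CC1CC(N)(O)C1O`. It had no energy, no length and no bond order from any calculation.

With labels the step reads `C[CH2:6]CC(N)(O)[CH:5]=[O:1]>>C[CH:6]1CC(N)(O)[CH:5]1[OH:1]`. The drawn structures say this much. C6 is a chain carbon that bears a methyl group and the hydrogen H6. C5 is the aldehyde carbon and O1 its oxygen. Between C6 and C5 lie a methylene group and the carbon that bears the amino and hydroxyl groups. In the step C6-H6 breaks, O1-H6 forms and C6-C5 forms, so the product holds a carbon ring of four members with a new hydroxyl group on C5.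

From these structures the forecaster reasoned that all three bonds would change in one motion. It reasoned that the step would have to pay for a small ring and for the loss of a strong bond from carbon to hydrogen. The forecaster thought that the methyl group on C6 should weaken that bond only a little. It thought, probably mistakenly, that the amino and hydroxyl groups next to C5 should make the aldehyde carbon somewhat less ready to accept the new bond to carbon; their inductive pull in fact makes C5 more electrophilic. The forecaster concluded that the barrier should be very high. Since the product would carry the small ring, the forecaster judged that the step should cost energy or come out about even, and it expected a late transition state. In that transition state the hydrogen should already stand closer to oxygen than to carbon.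

Now to the calculation, geometry before energy. At the saddle point the reacting atoms C6, H6, O1 and C5 form a ring of four atoms. On the reactant side the optimised structure has C6-H6 at 1.10 Å at the reactant end of the path. At the saddle point the same bond appears as C6-H6 at 1.46 Å at the transition state. The forecast of 1.38 Å for C6-H6 came out 0.08 Å too short, which counts as a hit. The hydrogen's new partner is found with O1-H6 at 1.34 Å. For this second length, the forecast of 1.22 Å for O1-H6 came out 0.12 Å too short, which counts as a hit. The ring-closing contact shows C6-C5 at 1.87 Å.

How far has each bond come? A word on the measures: the bond orders are of Wiberg's kind, in the IAO basis and the charges are IAO charges, at B3LYP-D3(BJ)/def2-SVP. By these measures, C6-H6 stands at 76% of its change in bond order at the transition state, and C6-C5 stands at 53% of its change in bond order. For the bond to oxygen, O1-H6 stands at 28% of its change in bond order. Over the set, the three forming and breaking bonds have made 53% of their change in bond order on average. On where the saddle point lies, the blind forecast that the transition state would be late does not hold: the transition state is central.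

The motion across the saddle point has a single imaginary frequency of 1941i cm-1. Within it, of the stretching of the three forming and breaking bonds in the imaginary mode, C6-H6 makes up 56%, and of the stretching of the three forming and breaking bonds in the imaginary mode, O1-H6 makes up 43%.

That leaves the energies, and a convention is needed: unless something else is named, an energy here is an electronic energy at ωB97M-V/def2-TZVP on geometries from B3LYP-D3(BJ)/def2-SVP in the gas phase, and a barrier is counted from the minimum at the reactant end of the path. Between the two ends the calculation gives a 9.7 kcal/mol reaction energy in electronic energy between the minima at the two ends of the path at ωB97M-V/def2-TZVP//B3LYP-D3(BJ)/def2-SVP in the gas phase. The climb from the aldehyde comes out as an 83.0 kcal/mol barrier in electronic energy above the minimum at the reactant end of the path at ωB97M-V/def2-TZVP//B3LYP-D3(BJ)/def2-SVP in the gas phase. The blind forecast of 60.0 kcal/mol for the barrier in electronic energy above the minimum at the reactant end of the path at ωB97M-V/def2-TZVP//B3LYP-D3(BJ)/def2-SVP in the gas phase came out 23.0 kcal/mol too low.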